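`C1(=O)N(Cc2c([nH]c(cc2C)C)=O)CCc2c(Cl)cc(c(Cl)c12)[C@H:7]([CH:6]1[CH2:2][CH2:1][O:5][CH2:3][CH2:4]1)OC`

A methoxy group and a dichlorinated aromatic ring sit on C7, and C7 hangs from C6 of the saturated ring you asked about. Your question was how much energy it takes to move that ring, and the drawing is the place to start.

`C1(=O)N(Cc2c([nH]c(cc2C)C)=O)CCc2c(Cl)cc(c(Cl)c12)[C@H:7]([CH:6]1[CH2:2][CH2:1][O:5][CH2:3][CH2:4]1)OC`

No bond forms or breaks: this is a tetrahydropyran ring leaving its chair. Its atoms run C4-C3-O5-C1-C2-C6, the bond from C6 back to C4 closes the loop, and O5 faces C6 across it. OrbMol v2 (a neural network potential) gave energies and structures. Farther out, the aromatic ring is fused to a lactam ring, and the lactam nitrogen carries a methylene link to a pyridone. The chair is the one in which C7 on C6 is equatorial. The two minima are a chair and a twist-boat.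

Working from the drawing alone, the forecaster took this saturated cyclic ether to cost about what the unsubstituted ring costs, and it placed both numbers a touch below the all-carbon values, as the short carbon-oxygen bonds and the bare O5 eased torsional strain. It saw the barrier as the price of forcing several ring torsions towards eclipsing at a half-chair-like crest, and it thought O5 helped if it lay in or near the flattened stretch, where torsions were soft. It judged that the branched group on C7 could stay roughly pseudo-equatorial along the path and add little direct strain, though C7 might drift nearer the ring hydrogens on C2 and C4 as C6 flattened. It treated the methoxy group and the dichlorinated aromatic ring as large outsiders that could rotate away from contacts. Still, it reasoned that the chair probably kept the best-staggered arrangement about the bond from C6 to C7, and on that ground it added a little to the barrier and to the end energy. It left the lactam and pyridone as spectators. Finally, it placed the twist-boat as a true shallow minimum, well below the crest.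

Gas-phase electronic energy is meant, counted from the starting minimum, save where noted. The calculation returns a barrier of 10.7 kcal/mol in electronic energy. The path was traced from a single starting conformer. Now set the forecast beside that figure. For the barrier in electronic energy the guess stood at 10.6 kcal/mol, 0.1 kcal/mol too low. Thermal terms then give 10.1 kcal/mol as the free energy of activation at 298 K (low modes after Grimme). Next, turn to the end of the step. Counted from the start, the final form is 5.3 kcal/mol higher in electronic energy. The guess for the end minus the start in electronic energy, 5.9 kcal/mol, ended up 0.6 kcal/mol too high. In free energy at 298 K the end lies at 5.1 kcal/mol against the start. The same path carries a return barrier of 5.4 kcal/mol in electronic energy. To follow the shape of the ring through these points, read its pucker. The total pucker of the ring goes from 0.57 Å in the chair to 0.59 Å at the saddle and to 0.77 Å in the twist-boat. The potential imitates ωB97M-V/def2-TZVPD. That answers your question for the step drawn here. The inverted chair lies beyond this step and was not computed.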